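Start at the reactant end of the path, with the two molecules as drawn: `O=C(C(F)(F)F)/[CH:8]=[S+:6]/[O-:9].CC(C)(C)[C:3]#[CH:7]>>CC(C)(C)[C:3]1=[CH:7][O:9][S:6][C@H:8]1C(=O)C(F)(F)F`. The step drawn here, read from left to right, is a 1,3-dipolar cycloaddition of a sulfine (a thiocarbonyl oxide) to an alkyne. This sulfine has two forms, and this step starts from the one with the larger group on carbon across from the oxygen; its barrier and reaction energy count from that form alone.

Take the sulfine `O=C(C(F)(F)F)/[CH:8]=[S+:6]/[O-:9]` atom by atom. C8 carries one hydrogen and a carbonyl group, and that carbonyl carbon in turn bears the trifluoromethyl group. C8 is double-bonded to S6, and S6 is bonded to O9; the formal plus charge sits on S6 and the formal minus charge on O9. The three atoms C8, S6 and O9 make up the dipole. The alkyne `CC(C)(C)[C:3]#[CH:7]` has a triple bond between C3 and C7. C3 carries the tert-butyl group and C7 carries one hydrogen.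

Reading across the arrow, two bonds form: C8-C3 and O9-C7. Each joins an end of the three-atom chain of the sulfine to an end of the alkyne. Nothing leaves either molecule, and every atom of both reappears in `CC(C)(C)[C:3]1=[CH:7][O:9][S:6][C@H:8]1C(=O)C(F)(F)F`. That structure holds a ring of five atoms, C3, C7, O9, S6 and C8, with the tert-butyl group on C3 and the carbonyl group on C8. In it C8-S6 drops to a single bond, while C3-C7, drawn triple on the left, is drawn double on the right. S6 and O9 carry no formal charge there.

Here the level is B3LYP-D3(BJ)/def2-SVP in the gas phase, energies are told in electronic energy and a barrier is measured from the complex of the two partners, save where something else is named. Bond orders are Wiberg bond orders in the IAO basis and charges are IAO charges.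

Where on the path does the transition state lie? The transition state is reached at 38% of the stretch of the path in which the bonds change.

What do C8-C3 and O9-C7 look like there? 38% into the stretch of the path in which the bonds change, the electronic energy at B3LYP-D3(BJ)/def2-SVP in the gas phase stands at 19.5 kcal/mol above the complex of the two partners; C8-C3 is 2.41 Å long (bond order 0.28), O9-C7 is 2.00 Å long (0.37).

How high is the barrier? The calculation finds a barrier that comes to 19.5 kcal/mol in electronic energy above the complex of the two partners at B3LYP-D3(BJ)/def2-SVP in the gas phase. Beside it stands a barrier that comes to 29.3 kcal/mol in electronic energy above the complex of the two partners at ωB97M-V/def2-TZVP//B3LYP-D3(BJ)/def2-SVP in the gas phase.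

How far have the two forming bonds come at this transition state? Early or late is judged here by the bond orders: on average the two forming bonds have come 31% of their way at the transition state (early under 40%, late over 60%), which makes it early; the place on the way, in per cent of the stretch, is a second measure. The reacting atoms there form a ring of five atoms, and the carbonyl group on C8 is s-trans, its oxygen on the side of its bond to C8 away from the double bond C8-S6.

The path has a single stage. What do C8-C3 and O9-C7 look like further along? 76% into the stretch of the path in which the bonds change, the electronic energy at B3LYP-D3(BJ)/def2-SVP in the gas phase stands at 12.9 kcal/mol below the complex of the two partners; C8-C3 is 2.02 Å long (bond order 0.75), O9-C7 is 1.47 Å long (0.97). The path goes on beyond the point at 76% of that stretch: the energy there is still 42.1 kcal/mol above the minimum at the product end of the path. The path as a whole has a reaction energy that comes to -55.0 kcal/mol in electronic energy between the minima at the two ends of the path at B3LYP-D3(BJ)/def2-SVP in the gas phase. A basis as small as def2-SVP describes oxidised sulfur poorly. B3LYP-D3(BJ)/def2-SVP puts this step's reaction energy too low: on the same geometries ωB97M-V/def2-TZVP gives -46.4 kcal/mol.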